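`C[CH2:2][CH:5]=O.N[NH:6]N`

Look at what sits around the reacting atoms. In one molecule, C5 is the carbon of an aldehyde group: it carries a doubly bonded oxygen and a hydrogen, and it is joined to C2, a methylene carbon bearing a methyl group. In the other molecule, N6 is the middle nitrogen of a chain of three: an amino group stands on either side of it, and it also carries the hydrogen H6. Here is the step as drawn: `C[CH2:2][CH:5]=O.N[NH:6]N>>C[CH3:2].N[N:6](N)[CH:5]=O`.

What has to change? Compare the two sides atom by atom. C2-C5 breaks, N6-H6 breaks, C5-N6 forms and C2-H6 forms. That makes two bonds lost and two new ones. H6 ends up on C2, which gives `C[CH3:2]`, and the aldehyde carbon ends up on N6, which gives `N[N:6](N)[CH:5]=O`. At the saddle point, C2, C5, N6 and H6 form a ring of four atoms. That saddle point and the minima on both sides were optimised at B3LYP-D3(BJ)/def2-SVP.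

Two questions are open. How high is the barrier to this exchange, and what does the step release or cost overall? And how far does each number differ from level to level? Let us start with the level of the geometries. The level is B3LYP-D3(BJ)/def2-SVP in the gas phase and the energies are given in electronic energy, unless something else is named; a barrier is counted from the separated molecules. For the ring of four atoms, the calculation finds a barrier in electronic energy above the separated molecules at B3LYP-D3(BJ)/def2-SVP in the gas phase that comes to 50.3 kcal/mol. And the step as a whole? It comes out with a reaction energy of -22.0 kcal/mol in electronic energy between the separate, relaxed molecules of the two sides at B3LYP-D3(BJ)/def2-SVP in the gas phase.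

Now leave the saddle point and the minima as optimised, and place single points on them at another level. What do you get for the barrier? The computed value is a barrier in electronic energy above the separated molecules at M06-2X/def2-TZVP//B3LYP-D3(BJ)/def2-SVP in the gas phase that comes to 57.9 kcal/mol. For the overall step you now have a reaction energy of -18.1 kcal/mol in electronic energy between the separate, relaxed molecules of the two sides at M06-2X/def2-TZVP//B3LYP-D3(BJ)/def2-SVP in the gas phase. How large is the shift? In electronic energy in the gas phase, the change from B3LYP-D3(BJ)/def2-SVP to M06-2X/def2-TZVP//B3LYP-D3(BJ)/def2-SVP raises the barrier, counted from the separated molecules, by 7.7 kcal/mol.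

One more level remains on the same structures. Its single points give a barrier in electronic energy above the separated molecules at ωB97M-V/def2-TZVP//B3LYP-D3(BJ)/def2-SVP in the gas phase that comes to 58.7 kcal/mol. The overall step stands at a reaction energy of -17.3 kcal/mol in electronic energy between the separate, relaxed molecules of the two sides at ωB97M-V/def2-TZVP//B3LYP-D3(BJ)/def2-SVP in the gas phase. And the shift against the level of the geometries? In electronic energy in the gas phase, the change from B3LYP-D3(BJ)/def2-SVP to ωB97M-V/def2-TZVP//B3LYP-D3(BJ)/def2-SVP raises the barrier, counted from the separated molecules, by 8.5 kcal/mol.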